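At the reactant end of the path the molecule is an open chain, with every bond still as drawn on the left of this scheme: `N#C[C:4](=[CH2:5])[CH-:3][N+:6]#[C:7]C(F)F>>N#C[C:4]1=[CH:3][N:6]=[C:7](C(F)F)[CH2:5]1`. As drawn, from left to right, this step is a 1,5-electrocyclisation of a C-vinyl nitrile ylide. I read a drawing like this the way I read any substrate, atom by atom. C3 carries one hydrogen and the formal negative charge, and it is bonded to C4 and N6. N6 carries the formal positive charge and is tied to C7 by a triple bond. C7 bears the difluoromethyl group. C4 bears the cyano group and is doubly bonded to C5, a methylene end. Running along the chain gives C5, C4, C3, N6, C7, so the two ends of the chain are C5 and C7.

The product as drawn is a five-membered ring with no formal charges. The cyano group stays on C4 and the difluoromethyl group stays on C7. One bond forms, C7-C5, and it closes the ring. In the same step C4-C5 drops to a single bond and C3-C4 rises to a double bond. C7-N6 is triple on the left of the arrow and double on the right. C3-N6 is drawn single on both sides.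

Now the numbers need their terms. Here the level is B3LYP-D3(BJ)/def2-SVP in the gas phase, energies are told in electronic energy and a barrier is measured from the minimum at the reactant end of the path, save where something else is named. The bond orders are of Wiberg's kind, in the IAO basis. C7-C5 is the bond to watch on this path. How far apart are C7 and C5 at a point on the way up, and what does that point cost? At 25% of the stretch of the path in which the bonds change, the electronic energy at B3LYP-D3(BJ)/def2-SVP in the gas phase is 11.4 kcal/mol above the minimum at the reactant end of the path, with C7-C5 at 2.50 Å (bond order 0.26).

Where does the transition state lie? The transition state lies at 30% of the stretch of the path in which the bonds change. How far has the bond change come there? Judged by how far the bond change has come at the transition state, 23% (under 40% early, over 60% late), the transition state is early; the per cent of the stretch says where it lies on the way, which is another measure. The path has a single stage. How high is the transition state? The calculation gives a barrier of 11.6 kcal/mol at B3LYP-D3(BJ)/def2-SVP in the gas phase, in electronic energy, above the minimum at the reactant end of the path. Right beside it stands a barrier of 10.1 kcal/mol at ωB97M-V/def2-TZVP//B3LYP-D3(BJ)/def2-SVP in the gas phase, in electronic energy, above the minimum at the reactant end of the path.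

Where along the stretch does C7-C5 reach the middle of its change? C7-C5 has made half of its change by 51% of the stretch of the path in which the bonds change. What are the distance and bond order of C7-C5 near the far side of the stretch? At 98% of the stretch of the path in which the bonds change, the electronic energy at B3LYP-D3(BJ)/def2-SVP in the gas phase is 31.9 kcal/mol below the minimum at the reactant end of the path, with C7-C5 at 1.65 Å (bond order 0.96). The path goes on beyond the point at 98% of that stretch: the energy there is still 15.3 kcal/mol above the minimum at the product end of the path. For the whole step the calculation finds a reaction energy of -47.2 kcal/mol at B3LYP-D3(BJ)/def2-SVP in the gas phase, in electronic energy, between the minima at the two ends of the path.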